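Student: What does the barrier of `C/[CH:8]=[CH:3]/N.[H]/[N:9]=[CH:6]\N>>C[CH:8]1[CH:6](N)[NH:9][CH:3]1N` come to in two kinds of calculation, where does it stand among steps of its kind, and what do I allow for on a next one?

Tutor: C8-C6 forms and C3-N9 forms, while C3-C8 drops to a single bond and C6-N9 drops to a single bond. A carbon-carbon bond forms, a carbon-nitrogen bond forms, a carbon-carbon double bond becomes a single bond and a carbon-nitrogen double bond becomes a single bond: this pattern the step shares with the other members of its class, steps that start from two molecules, all from a public data set, all recomputed alike. Membership goes by the changing bonds and by which of them share an atom, not by what else the molecules bear; the largest member has 10 non-hydrogen atoms. One molecule, `C/[CH:8]=[CH:3]/N`, is a three-carbon chain with a double bond between C3 and C8. C8 carries a methyl group and one hydrogen; C3 carries an amino group and one hydrogen, and as drawn the methyl and amino groups lie trans across that double bond. The other molecule, `[H]/[N:9]=[CH:6]\N`, is formamidine, a single carbon joined to two nitrogens. C6 carries an amino group and one hydrogen and is double-bonded to N9, which carries one hydrogen; as drawn, that hydrogen and the amino group lie cis across the double bond. At the saddle point the reacting atoms form a ring of four atoms. The product `C[CH:8]1[CH:6](N)[NH:9][CH:3]1N` is an azetidine, a saturated ring of C3, C8, C6 and N9. In it C3 and C6 each bear an amino group, C8 bears the methyl group, and N9 bears one hydrogen.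

On geometries from B3LYP-D3(BJ)/def2-SVP throughout: electronic energies in the gas phase, with barriers from the separated molecules. From M06-2X/def2-TZVP to ωB97M-V/def2-TZVP this step's barrier goes from 53.9 kcal/mol to 53.3 kcal/mol: by -0.6 kcal/mol. Of its class 85 steps are computed alike: for them that move has a median of -1.0 kcal/mol, and eight of ten lie between -2.0 kcal/mol and -0.4 kcal/mol: this step lies inside that span. For a next step of this class computed alike: add the class's median to the barrier at M06-2X/def2-TZVP and allow for 1.0 kcal/mol: in eight of ten or more of these steps the sum lay that near the barrier at ωB97M-V/def2-TZVP. If nothing is added, this step's barrier at M06-2X/def2-TZVP is 0.6 kcal/mol off the one at ωB97M-V/def2-TZVP; the sum with the median, 52.9 kcal/mol, is 0.4 kcal/mol off, within the allowance. This step is one of the 85 steps counted.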